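Of the bonds to be made and broken in `CCO[C:9]1=[CH:8][CH2:6][S:1](=O)(=O)[CH2:7][CH:3]=[CH:4]1>>CCO/[C:9]([CH:8]=[CH2:6])=[CH:4]/[CH:3]=[CH2:7].O=[S:1]=O`, the two that break are C6-S1 and C7-S1, and no pair of atoms that stood apart is joined. As drawn, from left to right, this step is a cheletropic loss of sulfur dioxide from a 2,7-dihydrothiepine 1,1-dioxide to a hexa-1,3,5-triene whose middle double bond is cis along the chain. The reactant is a seven-membered ring of S1, C6, C8, C9, C4, C3 and C7. S1 carries two doubly bonded oxygens and is joined to the methylene carbons C6 and C7. C9 bears the ethoxy group through its oxygen and is doubly bonded to C8, while C3 and C4 share the ring's other double bond. C8, C4 and C3 each carry one hydrogen. On the product side stand two separate molecules. One is sulfur dioxide, S1 with its two oxygens and bonded to no carbon. The other is an ethoxy-bearing open chain of six carbons, running C6, C8, C9, C4, C3, C7, with C6 and C7 as its two ends. C6-C8 rises to a double bond, C9-C4 rises to a double bond, and C3-C7 rises to a double bond. C8-C9 drops to a single bond, and C4-C3 drops to a single bond. One set of geometries, optimised at B3LYP-D3(BJ)/def2-SVP, serves both levels; reaction energies are differences between the separate, relaxed molecules of the two sides; the comparison is of electronic energies in the gas phase. This step's reaction energy is 11.8 kcal/mol at B3LYP-D3(BJ)/def2-SVP and 20.6 kcal/mol at ωB97M-V/def2-TZVP, a shift of +8.8 kcal/mol. Among the 137 steps counted for this class, the shift has a median of +7.2 kcal/mol, eight of ten from +5.3 kcal/mol to +8.6 kcal/mol; among those counted, this step lies over that span. On a further step of the class, the estimate of the reaction energy at ωB97M-V/def2-TZVP is the value at B3LYP-D3(BJ)/def2-SVP plus 7.2 kcal/mol; 1.9 kcal/mol is the margin, that span's farthest reach from its median; the margin tells how well the one level can stand in for the other in this class, not how accurate either is. On this step: 11.8 kcal/mol plus 7.2 kcal/mol gives 19.0 kcal/mol; the value computed at ωB97M-V/def2-TZVP is 20.6 kcal/mol, 1.6 kcal/mol away, inside the margin; since the margin is the span's longer side, a step beyond the end nearer the median can still lie inside it.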